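`COC(OC)[C@@H:2]1[N:3]=[C:4](OC)[CH2:8]1`

Notes to self on this one, structures only. C2 carries one hydrogen and a dimethoxymethyl group, and C4 carries a methoxy group. N3 has no substituent, and C8 is a bare methylene with its two hydrogens.

The reactant is `CO[C:4]1=[N:3][C@@H:2](C(OC)OC)[CH2:8]1`, a four-membered ring with one nitrogen and three carbons. Going round it, the atoms run C2, N3, C4, C8 and back to C2. N3 and C4 share the one drawn double bond, and the other ring bonds are drawn single. C2 is a stereocentre as drawn, and it is the one stereocentre in the molecule.

The step, with labels on: `COC(OC)[C@@H:2]1[N:3]=[C:4](OC)[CH2:8]1>>COC(OC)/[CH:2]=[N:3]/[C:4](OC)=[CH2:8]`.

Now the bookkeeping, atom by atom. C8-C2 breaks, and the ring opens there. C4-N3 drops to a single bond. N3-C2 rises to a double bond. C8-C4 rises to a double bond. Nothing joins two atoms that were unbonded in the reactant, and no hydrogen moves between atoms.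

The product is `[CH2:8]=[C:4](/[N:3]=[CH:2]/C(OC)OC)OC`, an open chain with C2 and C8 at its two ends and N3 and C4 in the middle. Each group leaves on the atom where it started. The dimethoxymethyl group and the hydrogen stay on C2, which is now an imine carbon and no longer a stereocentre. The methoxy group stays on C4, which now carries the double bond to C8. C8 ends up as a methylene end, with the same two hydrogens. N3 still has no substituent, and it links the two double bonds of the chain through its single bond to C4. The two methoxy groups of the dimethoxymethyl group sit on their own carbon next to C2, and that carbon keeps all its bonds in the step.

As drawn, this reaction is a four-electron ring opening of a 1-azetine; a card of that class is counted over 41 such reactions that we have computed ourselves, each with a path that joins its two ends; all of them start from a 2-methoxy-1-azetine with a group at position 4. At ωB97M-V/def2-TZVP//B3LYP-D3(BJ)/def2-SVP in the gas phase, all energies are electronic; a barrier counts from the minimum at the reactant end of the path. From 27.7 kcal/mol to 38.9 kcal/mol run the middle eight tenths of the card's barriers; the median of all is 34.8 kcal/mol. Tried on its own members, each left out in turn, the median of the others misses the calculated barrier by 2.9 kcal/mol on the mean; 54% of these estimates lie within two kcal/mol. Left out in its turn, this reaction is given 34.8 kcal/mol. The barrier from the calculation itself is 38.2 kcal/mol. This barrier lies inside the span in which eight of ten of the card's barriers lie. The estimate came out 3.4 kcal/mol too low, a miss about as large as the card's mean error of 2.9 kcal/mol. At the saddle point, C8-C2: between 2.12 Å and 2.17 Å in eight of ten of the card's reactions, 2.16 Å by the card's estimate, 2.16 Å in the calculation. The saddle point is central, judged by how far the bond changes have come.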